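A: Which number do I quote as the barrier of this step?

B: Take the bonds first. Two bonds have to be made in `CC[c:8]1o[cH:7][cH:9][cH:2]1.CC/[CH:4]=[N:5]/C>>CC[C@:8]12O[C@H:7]([CH:9]=[CH:2]1)[N:5](C)[C@H:4]2CC`: C8-C4 and C7-N5. As drawn, from left to right, this step is a hetero-Diels-Alder reaction of a diene with a heterodienophile. C4-N5 drops to a single bond. In the five-membered ring of `CC[c:8]1[cH:2][cH:9][cH:7]o1`, C2-C9 rises to a double bond, and C8-C2 and C9-C7 each drop to a single bond. The transition state in the calculation is exo, and its reacting atoms form a ring of six atoms. Now your question, put more exactly: how high is this saddle point, in which kind of energy, and counted from which zero?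

The level is ωB97M-V/def2-TZVP//B3LYP-D3(BJ)/def2-SVP in the gas phase, the energies are given in electronic energy and a barrier is counted from the separated molecules, unless something else is named. Our starting figure is a barrier of 29.4 kcal/mol in electronic energy above the separated molecules at ωB97M-V/def2-TZVP//B3LYP-D3(BJ)/def2-SVP in the gas phase. Now change the kind of energy, one term at a time. Zero-point energy comes in with a barrier of 31.0 kcal/mol in electronic energy with zero-point energy above the separated molecules at ωB97M-V/def2-TZVP//B3LYP-D3(BJ)/def2-SVP in the gas phase. The next entry is a barrier of 30.1 kcal/mol in enthalpy above the separated molecules at ωB97M-V/def2-TZVP//B3LYP-D3(BJ)/def2-SVP in the gas phase. The calculation then places the saddle point at a barrier of 44.9 kcal/mol in free energy (harmonic, 1 atm) above the separated molecules at ωB97M-V/def2-TZVP//B3LYP-D3(BJ)/def2-SVP in the gas phase. A new treatment of the low modes gives a barrier of 45.1 kcal/mol in free energy (low modes after Grimme, 1 atm) above the separated molecules at ωB97M-V/def2-TZVP//B3LYP-D3(BJ)/def2-SVP in the gas phase. The standard state is the reference concentration of each dissolved species at which a free energy is quoted, and it replaces the reference of a gas pressure. With the molar reference in place, the saddle point stands at a barrier of 43.2 kcal/mol in free energy (low modes after Grimme, 1 M) above the separated molecules at ωB97M-V/def2-TZVP//B3LYP-D3(BJ)/def2-SVP in the gas phase.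

So much for the kind of energy. Where does the count begin? The two partners also form a complex, and that minimum is a zero of its own. From there the calculation has a barrier of 33.0 kcal/mol in electronic energy above the complex of the two partners at ωB97M-V/def2-TZVP//B3LYP-D3(BJ)/def2-SVP in the gas phase. Counted from the complex of the two partners the barrier in electronic energy at B3LYP-D3(BJ)/def2-SVP in the gas phase is 4.7 kcal/mol higher than counted from the separated molecules. The depth of the complex is no sharp number here: in a double-zeta basis close partners borrow each other's basis functions, and that lowers both the complex and the transition state by a few kcal/mol against the separated molecules.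

Where does the step lead? The step has a 6.3 kcal/mol reaction energy in electronic energy between the minima at the two ends of the path at B3LYP-D3(BJ)/def2-SVP in the gas phase. It also has a 1.2 kcal/mol reaction energy in electronic energy between the minima at the two ends of the path at ωB97M-V/def2-TZVP//B3LYP-D3(BJ)/def2-SVP in the gas phase.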